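On seeing the two structures the forecaster thought first of the single bond that closes the six-membered ring. The two structures are these: `C[Si](C)(C)[C:7]1=[CH:8][CH:5]=[CH:1][S:4][C:3]1(C)C>>C[Si](C)(C)[C:7](=[C:3](C)C)/[CH:8]=[CH:5]\[CH:1]=[S:4]`. As drawn, from left to right, this step is a six-electron ring opening of a 2H-thiopyran, in which the bond from sulfur to the saturated ring carbon breaks, to an open-chain thiocarbonyl compound with a cis middle double bond. On the left, S4 is bonded to C1 and C3, C3 carries two methyl groups, and C7 carries the trimethylsilyl group. On the right, S4 ends an open chain with a double bond to C1, and C3 has a double bond to C7. So S4-C3 breaks, while C5-C1 and C7-C8 drop to single bonds and C8-C5 rises to a double bond.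

What could anyone say of the cost before any calculation? The forecaster reasoned that the pi bonds would reorganize as S4-C3 stretched. It pictured a six-center arrangement and no diradical. It reasoned that the methyl groups on C3 and the trimethylsilyl group on C7 should push the system toward opening and lower the barrier somewhat. Against this, the forecaster argued that the new carbon-sulfur double bond would be a poor pi bond beside the sigma bond lost. The opening itself should be uphill in free energy. From these points it concluded what the barrier should be. S4-C3 was expected to stretch at the transition state and stop short of a complete break. With that, the transition state should sit in the middle of the path, neither early nor late.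

Each of these claims can be tested, provided the terms are fixed. For all that comes next, energies are given in free energy (harmonic, 1 atm) at ωB97M-V/def2-TZVP//B3LYP-D3(BJ)/def2-SVP in the gas phase and a barrier is counted from the reactant at its lowest located minimum, unless something else is named. By bond order is meant the Wiberg bond order in the IAO basis, by charge the IAO charge, at B3LYP-D3(BJ)/def2-SVP.

How high is the climb over the ring opening, then? The calculation arrives at a 28.0 kcal/mol barrier at ωB97M-V/def2-TZVP//B3LYP-D3(BJ)/def2-SVP in the gas phase, in free energy (harmonic, 1 atm), above the reactant at its lowest located minimum. The blind forecast of 31.0 kcal/mol for the barrier in free energy (harmonic, 1 atm) above the reactant at its lowest located minimum at ωB97M-V/def2-TZVP//B3LYP-D3(BJ)/def2-SVP in the gas phase turned out 3.0 kcal/mol too high. How do the two ends of the step compare? The step carries a 16.7 kcal/mol reaction energy at ωB97M-V/def2-TZVP//B3LYP-D3(BJ)/def2-SVP in the gas phase, in free energy (harmonic, 1 atm), between the reactant and the product, each at its lowest located minimum.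

What has to be known next is how far S4-C3 stretches. The optimised structures have an S4-C3 distance of 1.87 Å at the reactant end of the path and an S4-C3 distance of 2.69 Å at the transition state. The forecast of 2.40 Å for S4-C3 turned out 0.29 Å too short.

Do the two atoms of that bond change their charge along the way? On the sulfur side the calculation has S4 with a charge of 0.16 e at the reactant end of the path beside S4 with a charge of -0.09 e at the transition state. On the carbon side it has C3 with a charge of 0.00 e at the reactant end of the path beside C3 with a charge of 0.14 e at the transition state.

A distance is one thing and remaining bonding another, and the second calls for the bond order. At the saddle point the calculation has a bond order of 0.24 for S4-C3, and S4-C3 has covered 76% of the way to its product bond order. What of the other bonds in the ring? S4-C1, C3-C7 and C8-C5 are drawn double on the right of the reaction. The saddle point shows a bond order of 1.57 for S4-C1, a bond order of 1.48 for C3-C7 and a bond order of 1.47 for C8-C5. C7-C8 and C5-C1 are drawn double on the left of the reaction. The same saddle point shows a bond order of 1.32 for C7-C8 and a bond order of 1.35 for C5-C1.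

Is there a resting point on the way? The path runs in two stages through a single transition state, with no minimum between them. Where, finally, does the saddle point sit on the path? The blind forecast that the transition state would be central does not hold: the saddle point is late.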